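`CCC[C:4](=O)[O:3]/[C:8](C)=[CH:5]\[C:9](CC)=[O:1]>>CCC[C:4](=O)[O:1]/[C:9](CC)=[CH:5]\[C:8](C)=[O:3]`

`CC[C:9](=[O:1])/[CH:5]=[C:8](/C)[O:3][C:4](=O)c1ccc(Cl)cc1>>CC/[C:9]([O:1][C:4](=O)c1ccc(Cl)cc1)=[CH:5]/[C:8](C)=[O:3]`

The two reactions drawn here belong to one class: read from left to right, each is a 1,5-shift of an acyl group between the two oxygens of an enol ester of a 1,3-dicarbonyl compound.

What stays the same in the propyl member and the 4-chlorophenyl member is the five-atom chain O3, C8, C5, C9, O1. C8 carries a methyl group and C9 carries an ethyl group. C5 is the carbon between them and holds a single hydrogen. In each starting molecule, C8 and C5 are joined by a double bond, O3 sits on C8 as the ester oxygen, and C9 is a ketone carbon with O1 as its carbonyl oxygen. C4 is the acyl carbon, held on O3, and it has its own carbonyl oxygen, which carries no label and stays on C4.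

The bond changes are the same in both reactions. The new bond O1-C4 forms and O3-C4 breaks. C9-C5 rises to a double bond, C8-O3 rises to a double bond, O1-C9 drops to a single bond and C5-C8 drops to a single bond.

The one group that differs is the group on C4: a propyl chain in the propyl member, a 4-chlorophenyl ring in the 4-chlorophenyl member. That group is bonded straight to C4, an atom that gains one bond and loses another.

Each product is again an enol ester and an isomer of its starting molecule. O1 carries the acyl group and sits on C9, which keeps its ethyl group and is double-bonded to C5. C8 keeps its methyl group and ends as a ketone carbon, with O3 as its carbonyl oxygen.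

Every barrier below is an electronic energy in the gas phase; the geometries come from B3LYP-D3(BJ)/def2-SVP for both levels; two barriers that lie 1.0 kcal/mol or less apart count as too close to call; the zero of both barriers is the reactant at its lowest located minimum.

At B3LYP-D3(BJ)/def2-SVP the barrier is 13.4 kcal/mol for the propyl member and 15.4 kcal/mol for the 4-chlorophenyl member, a gap of 2.0 kcal/mol with the propyl member as the lower.

For the propyl member the barrier at ωB97M-V/def2-TZVP is 15.0 kcal/mol, for the 4-chlorophenyl member it is 16.2 kcal/mol: the two lie 1.2 kcal/mol apart, and the propyl member has the lower barrier.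

Set against B3LYP-D3(BJ)/def2-SVP, ωB97M-V/def2-TZVP moves the propyl member's barrier by +1.6 kcal/mol and the 4-chlorophenyl member's by +0.8 kcal/mol: the gap (the 4-chlorophenyl member's barrier less the propyl member's) goes from +2.0 kcal/mol to +1.2 kcal/mol and so moves by 0.8 kcal/mol.

For the 311 pairs counted in this class, which 235 reactions make up, by size, the median move is 1.9 kcal/mol for a barrier and 0.4 kcal/mol for a gap, and eight gaps of ten move by 0.8 kcal/mol or less; counted over the 175 pairs whose gap is called at B3LYP-D3(BJ)/def2-SVP: the same order at ωB97M-V/def2-TZVP in 146, the other order in none, too close to call in 29; this pair is one of those counted.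

Turning to a further pair of the class, take the gap at B3LYP-D3(BJ)/def2-SVP as the estimate of the gap at ωB97M-V/def2-TZVP, usually to within 0.8 kcal/mol; against a gap's 0.4 kcal/mol, a barrier's own median move is 1.9 kcal/mol: twice as much or more; the 0.8 kcal/mol comes from the spread of the gaps' moves and says nothing of the error of either level.

Worked on this pair: a move of 0.8 kcal/mol, within the allowance of 0.8 kcal/mol; the pair's order holds: the propyl member has the lower barrier at B3LYP-D3(BJ)/def2-SVP and at ωB97M-V/def2-TZVP.

How often such an estimate holds was counted on some computed cases of the class; for further cases it may hold less often.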